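In `C1CN(CCC1Nc1nc2cc[c:8]([cH:6][c:2]2n1Cc1c(ccc(n1)C)O)NC(c1cc(ccc1)C)=O)C.[CH3:3]>>n1c(CN2C(=NC3[C:2]2[C@@H:6]([C:8](NC(=O)c2cccc(c2)C)=CC=3)[CH3:3])NC2CCN(C)CC2)c(ccc1C)O` the forecaster pictured the methyl radical attacking C6, the ring methine of the fused benzene ring. As drawn, the step is an attack of a small carbon radical at a carbon of a six-membered aromatic ring.

The carbon C3 is the methyl carbon. C6 carries a hydrogen and is bonded to C2 and C8. C2 bears the ring nitrogen with the pyridylmethyl group, and C8 bears the amide nitrogen. As drawn, C6-C3 forms, while C2-C6 and C8-C6 each drop to a single bond. The drawn product has C6 bearing both its hydrogen and the methyl group, with the radical centre at C2.

The forecaster reasoned that methyl was a small and reactive radical. Addition should therefore be exothermic with an early transition state. The forecaster judged that the barrier would come mostly from the lost aromatic stabilisation of the ring. The forecaster argued that the substituents would bring the barrier below that of a plain benzene ring. Spin in the product should land on carbons carrying nitrogen lone pairs, which should stabilise the developing radical. The fused imidazole ring should extend the delocalisation. A benzene ring in a fused bicycle should also give up less stabilisation than a lone ring. The forecaster assumed that any polar mismatch would be slight for methyl. Long-range dispersion attraction between the radical and the large molecule should help by a small amount. The forecaster concluded that the early transition state would leave the forming bond long.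

Energies are gas-phase electronic energy, measured from the separated molecules. Both geometries and energies were taken from OrbMol v2, which is a neural network potential.

For the attack of the methyl radical on C6, the calculation yields a barrier of 7.0 kcal/mol. The blind forecast of 7.5 kcal/mol for the barrier lies 0.5 kcal/mol over the calculated value. The barrier belongs to a single starting conformer.

The addition comes with a -21.2 kcal/mol reaction energy, between the separated, relaxed molecules of the two sides.

Within the ring, the computed structures have C2-C6 at 1.38 Å in the path's first minimum, beside C8-C6 of length 1.39 Å at the reactant end. The same two bonds show C2-C6 of length 1.41 Å at the saddle point and C8-C6 measuring 1.42 Å in the transition state. They then show a C2-C6 length of 1.49 Å in the path's last minimum and C8-C6 measuring 1.51 Å at the product end of the path, and the new bond has C6-C3 measuring 1.55 Å at the product end.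

Next comes the forming bond, with C6-C3 at 2.21 Å in the transition state. The forecast of 2.30 Å for C6-C3 is 0.09 Å longer than the calculated value. The potential mimics ωB97M-V with def2-TZVPD. The energy of the separated reactants was raised by four tenths of a kcal/mol, to agree with DFT on steps of this kind.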